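Which bonds, by their atom labels, have to be made and broken in `O=[C:8]1C[C:6](O)=[N:3][O:4]1>>O=[C:8]1C[C:6]2(O)[N:3]1[O:4]2`?

The steps of one class all share one pattern of changing bonds between the same elements; in this step a carbon-nitrogen bond forms, a carbon-oxygen bond forms, a carbon-oxygen bond breaks and a carbon-nitrogen double bond becomes a single bond; the members are steps that start from one molecule, taken from a public data set and computed anew. The class takes in which changing bonds share an atom and leaves out all else in a structure; in size the members go up to 9 non-hydrogen atoms.

By label, C8-N3 forms and C6-O4 forms, C8-O4 breaks, and C6-N3 drops to a single bond.

What does the reactant hold at these four atoms? It is a neutral five-membered ring made up of C8, a methylene carbon, C6, N3 and O4. C8 carries a carbonyl oxygen and is bonded to the methylene carbon and to the ring oxygen O4. C6 carries a hydroxyl group and stands between the methylene carbon and N3, with a double bond to N3. N3 is bonded to O4 and carries no hydrogen.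

What shape do the reacting atoms take on the way? At the saddle point they form a ring of four atoms.

What is new in the product? Two fused rings share the bond between C6 and N3: a four-membered ring of C8, the methylene carbon, C6 and N3, and a three-membered ring of C6, N3 and O4. C8 now bears N3 in place of O4, and C6 bears O4 beside its hydroxyl group, while N3 is bonded to three ring atoms.

On geometries from B3LYP-D3(BJ)/def2-SVP throughout: electronic energies in the gas phase, with barriers from the minimum at the reactant end of the path.

From B3LYP-D3(BJ)/def2-SVP to ωB97M-V/def2-TZVP this step's barrier goes from 84.7 kcal/mol to 80.7 kcal/mol: by -4.0 kcal/mol. The class's own record, 74 steps computed alike: a median move of +0.9 kcal/mol, eight of ten from -3.3 kcal/mol to +3.1 kcal/mol: this step lies under the lower end of that span. The class's median move, +0.9 kcal/mol, is smaller than the allowance, so it is the allowance that counts; the barrier at ωB97M-V/def2-TZVP of a next step computed alike is estimated by its barrier at B3LYP-D3(BJ)/def2-SVP with the class's median added, give or take 4.2 kcal/mol: the sum lay that near in eight of ten or more of the steps counted. With nothing added this step's barriers at B3LYP-D3(BJ)/def2-SVP and at ωB97M-V/def2-TZVP lie 4.0 kcal/mol apart; the class's median added gives a sum of 85.6 kcal/mol, 4.9 kcal/mol away: outside the allowance; on this step the median added makes the miss larger, not smaller. The 74 steps counted include this step.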